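Question: for the fragmentation `C[C:7](C)([CH:2]=O)[C:1](=O)[CH3:3]>>C[C:7](C)=[C:1]=O.O=[CH:2][CH3:3]`, what did a forecast made from the structures alone say about the barrier, the lengths of two changing bonds and the position of the transition state, and what does the calculation give for each?

The forecaster could see the drawn structures, the list of bonds that change, the level and the medium; no calculated number was in its view. The structures themselves are quickly read. In the reactant `C[C:7](C)([CH:2]=O)[C:1](=O)[CH3:3]` the quaternary carbon C7 carries two methyl groups, the formyl carbon C2 and the acyl carbon C1, and C1 in turn carries the methyl carbon C3. In the products, C7 and C1 belong to `C[C:7](C)=[C:1]=O`, while C2 and C3 belong to `[CH3:3][CH:2]=O`. Between the two pictures C3-C2 forms, C7-C2 breaks, C3-C1 breaks, and C7-C1 rises to a double bond. The reacting atoms C1, C3, C2 and C7 form a ring of four atoms at the transition state.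

The forecaster reasoned that exchanging two carbon-carbon single bonds in a four-centre arrangement would give the migrating methyl carbon poor overlap, so that the barrier should be very high. It thought that the formyl group as a leaving fragment, the two methyl groups on C7 and the carbonyl group on C1 would take something off that barrier. For the geometry, the forecaster expected the formyl unit to sit between C7 and the incoming methyl group with its bond to C7 strongly stretched. The forecaster judged the methyl transfer to be the difficult event, and it expected C3 to stand at a long distance from C2. The forecaster argued that a stretched breaking bond would push the transition state toward the products, but it reasoned that an incomplete forming bond would pull the other way, so its guess for the overall position was central.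

The RGD1 data set reports no path followed from this saddle point at a DFT level; it assigned the saddle point to this reaction with a trained classifier. The saddle point and the energies are the set's: electronic energies at B3LYP-D3/TZVP in the gas phase, each side as the set optimised it, each molecule on its own. Ours, at B3LYP-D3(BJ)/def2-SVP on the set's geometries, are the bond orders (Wiberg, IAO basis) and the IAO charges.

The geometry comes before the energies. For the forming bond, the optimised saddle point has C3-C2 at 1.91 Å at the transition state; the forecast of 2.10 Å for C3-C2 came out 0.19 Å too long. The bond from the formyl carbon to the quaternary carbon is the next to ask about, and the same structure shows C7-C2 at 1.66 Å. On that distance: the forecast of 2.30 Å for C7-C2 came out 0.64 Å too long. The third bond of the ring is set beside it: C3-C1 at the transition state, 2.25 Å, is longer than C7-C2, 1.66 Å.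

The bond orders say how much each bond has changed at the saddle point: C3-C2 has made 55% of its change in bond order at the transition state, C7-C2 has made 25% of its change in bond order, and C3-C1 has made 76% of its change in bond order. C3-C2 is further along than C7-C2 at the transition state, and at the transition state, C7-C2 is less advanced than C3-C1. The bond kept in the ketene has a C7-C1 bond order of 1.11 at the transition state. Averaged, the three forming and breaking bonds have made 52% of their change in bond order on average, with a synchronicity of 0.74 at the transition state. As to where the transition state lies, the blind forecast that the transition state would be central holds: the transition state is central.

Now the energies. The calculation yields a reaction energy that comes to 23.7 kcal/mol. For the back reaction there is a 53.5 kcal/mol reverse barrier above the separate products. In the forward direction the computed result is a barrier of 77.2 kcal/mol above the reactant; the blind forecast of 95.0 kcal/mol for the barrier came out 17.8 kcal/mol too high.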